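What the forecaster could see: the drawn structures, the bonds that change, the level, the medium and what was asked. What it could not see: any number from the calculation. These notes start from the same place.

The reactant, `CC[C@H:5]1[O:4][C:8](=O)[C:6]1(C)C`, has a four-membered ring. Going round it, O4 is bonded to C5, C5 to C6, C6 to C8, and C8 back to O4. C5 carries the ethyl group and one hydrogen, C6 carries two methyl groups, and C8 carries the carbonyl oxygen. On the product side stand `CC[CH:5]=[O:4]`, which holds C5 and O4, and `C[C:6](C)=[C:8]=O`, which holds C6 and C8. Worth noting for later: the ring oxygen O4 ends up as the aldehyde oxygen, while the ketene keeps the carbonyl oxygen of C8. C6-C5 breaks and O4-C8 breaks. C5-O4 rises to a double bond, and C6-C8 rises to a double bond.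

The step drawn here, read from left to right, is a [2+2] cycloreversion of a beta-lactone to a ketene and a carbonyl compound.

Now the forecaster's line of thought. The forecaster reasoned that the two ring bonds would have to break in one step. It reasoned that the new pi bonds would form completely only as the fragments separated. The forecaster thought that the two methyl groups on C6 would lower the barrier somewhat. The forecaster concluded that breaking both bonds would still set the height of the barrier.

The lengths came from the substituents. As C6-C5 stretched, positive character at C5 should be taken up by the ring oxygen. Negative character at C6 should spread into the carbonyl group at C8. The forecaster inferred that C6-C5 would be well stretched at the transition state. It expected O4-C8 to be only partly broken there. The forecaster pictured the new pi systems as partly formed at that point. It concluded that the transition state would lie in the central region of the path.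

Now the calculation. Its saddle point has a single imaginary frequency of 455i cm-1, and the path runs in one stage.

Start with the ring's carbon-carbon bond, the one joining the ethyl-bearing carbon to the dimethyl carbon. The path takes this bond from a C6-C5 distance of 1.56 Å at the reactant end of the path to a C6-C5 distance of 2.38 Å at the transition state. The forecast of 2.20 Å for C6-C5 is 0.18 Å shorter than the calculated value.

Next, the ring's carbon-oxygen bond on the carbonyl side. This one goes from an O4-C8 distance of 1.36 Å at the reactant end of the path to an O4-C8 distance of 1.80 Å at the transition state. The forecast of 1.80 Å for O4-C8 is exactly the calculated value and counts as a hit.

Distances alone leave open how much of each bond is left, so bond orders come in here. For these notes, by bond order is meant the Wiberg bond order in the IAO basis, by charge the IAO charge, at B3LYP-D3(BJ)/def2-SVP. The saddle point holds C6-C5 with a bond order of 0.28 at the transition state and O4-C8 with a bond order of 0.42. The two remaining changing bonds stand at C6-C8 with a bond order of 1.35 and C5-O4 with a bond order of 1.41. Put as progress, C6-C5 has covered 71% of the way to its product bond order, and O4-C8 has covered 60% of the way to its product bond order. The two breaking bonds have made 65% of their change in bond order on average. The blind forecast that the transition state would be central does not hold: this is a late transition state.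

Back to the imaginary mode for a moment. Of the stretching of the two breaking bonds in the imaginary mode, C6-C5 makes up 22%. Of the stretching of the two breaking bonds in the imaginary mode, O4-C8 makes up 78%.

Energies come only now, once the structures are in place. For everything below, barriers are counted from the minimum at the reactant end of the path; unless something else is named they are given in electronic energy, in the gas phase, at ωB97X-D/def2-TZVP//B3LYP-D3(BJ)/def2-SVP. The step as a whole carries a reaction energy in electronic energy between the minima at the two ends of the path at ωB97X-D/def2-TZVP//B3LYP-D3(BJ)/def2-SVP in the gas phase that comes to 31.8 kcal/mol.

A surrounding continuum is the next thing to check, first the polar medium and then the nonpolar one. Going from the gas phase to the SMD (solvation model based on density) continuum model of acetonitrile at B3LYP-D3(BJ)/def2-SVP, in electronic energy, moves the barrier, counted from the reactant at its lowest located minimum, by 1.0 kcal/mol, which counts as about the same. Going from the gas phase to the SMD (solvation model based on density) continuum model of toluene at B3LYP-D3(BJ)/def2-SVP, in electronic energy, moves the barrier, counted from the reactant at its lowest located minimum, by 0.5 kcal/mol, which counts as about the same.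

Then the climb itself, over five levels. The barrier in electronic energy above the minimum at the reactant end of the path in the gas phase, always with the saddle point and the minima on both sides as optimised at B3LYP-D3(BJ)/def2-SVP, comes to 55.6 kcal/mol at B3LYP-D3(BJ)/def2-SVP, 62.2 kcal/mol at M06-2X/6-31G(d), 61.6 kcal/mol at PBE0-D3(BJ)/def2-SVP, 62.4 kcal/mol at ωB97X-D/6-311+G(d,p) and 62.0 kcal/mol at ωB97X-D/def2-TZVP. The blind forecast of 50.0 kcal/mol for the barrier in electronic energy above the minimum at the reactant end of the path at ωB97X-D/def2-TZVP//B3LYP-D3(BJ)/def2-SVP in the gas phase lies 12.0 kcal/mol under the calculated value.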